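On seeing `O=[CH:4][N:8](O)[CH2:5][NH2:3]`, the forecaster thought of a formyl group handed within one molecule from the hydroxyl-bearing nitrogen N8 to the primary amine nitrogen N3. As drawn, the reactant joins N8 to the formyl carbon C4, to a hydroxyl group and to the methylene carbon C5, and C5 carries N3. The products are `O[N:8]=[CH2:5]` and `O=[CH:4][NH2:3]`. To get there, N3-C4 forms, N8-C4 breaks and C5-N3 breaks, and the reacting atoms N3, C4, N8 and C5 make up a ring of four atoms at the transition state.

The forecaster reasoned that a four-membered cyclic arrangement would be poorly aligned for orbital overlap, and it expected the barrier to suffer from that. The forecaster argued that two things should help. It thought that N8 could leave the carbonyl carbon readily, since the departing electron pair could go into a double bond to C5. It also pictured the lone pair on N3 as a decent nucleophile toward a carbon that the attached oxygen would make electrophilic. The forecaster weighed the cost of the four-centre geometry against these helps, and its barrier guess should be read as that balance.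

On geometry, the forecaster expected N8-C4 to be stretched to a distance that it thought usual for a partly broken bond of the amide type. It expected C5-N3 to be the longer of the two breaking bonds, since N3 would be partly bonded to two carbons at once. The forecaster judged that bond making and bond breaking would both stand near their midpoint, and it assumed products only moderately stabilised against the reactant. The transition state should then lie in the middle of the path.

Now to the computed geometry, beginning with the bond that ties the formyl group to N8. The optimised structures have N8-C4 measuring 1.36 Å at the reactant end of the path and N8-C4 measuring 1.76 Å at the transition state. For this distance, the forecast of 1.80 Å for N8-C4 was 0.04 Å too long, which counts as a hit. The other breaking bond links the methylene carbon to the amine nitrogen, and the calculation finds C5-N3 measuring 1.45 Å at the reactant end of the path and C5-N3 measuring 1.92 Å at the transition state. The forecast of 1.95 Å for C5-N3 was 0.03 Å too long, which counts as a hit. The forming bond completes the ring, with N3-C4 measuring 1.58 Å and N3-C4 measuring 1.35 Å at the product end of the path.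

How far has each bond come at the saddle point? A convention is needed here: by bond order is meant the Wiberg bond order in the IAO basis, by charge the IAO charge, at B3LYP-D3(BJ)/def2-SVP. By that count N3-C4 stands at 61% of its change in bond order at the transition state, N8-C4 stands at 55% of its change in bond order and C5-N3 stands at 52% of its change in bond order. The fourth edge of the ring shows a C5-N8 bond order of 1.36. In the computed bond orders on average the three forming and breaking bonds stand at 56% of their change in bond order, and the analysis assigns a synchronicity of 0.96 at the transition state. Concerning the place of the saddle point on the path, the blind forecast that the transition state would be central holds: the saddle point is central.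

The energies remain, and they too need a convention: unless something else is named, an energy here is an electronic energy at ωB97M-V/def2-TZVP on geometries from B3LYP-D3(BJ)/def2-SVP in the gas phase, and a barrier is counted from the minimum at the reactant end of the path. The two ends of the path are connected by a reaction energy of -1.8 kcal/mol in electronic energy between the minima at the two ends of the path at ωB97M-V/def2-TZVP//B3LYP-D3(BJ)/def2-SVP in the gas phase. Between them the four-membered saddle point stands at a barrier in electronic energy above the minimum at the reactant end of the path at ωB97M-V/def2-TZVP//B3LYP-D3(BJ)/def2-SVP in the gas phase that comes to 57.4 kcal/mol. On that height, the blind forecast of 38.0 kcal/mol for the barrier in electronic energy above the minimum at the reactant end of the path at ωB97M-V/def2-TZVP//B3LYP-D3(BJ)/def2-SVP in the gas phase was 19.4 kcal/mol too low.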